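Which bonds have to be made and broken between the labelled atoms of `[CH:6]#[N+:5][NH-:4].C[Si](C)(C)O[CH:8]=[CH2:2]>>C[Si](C)(C)O[C@H:8]1[CH:6]=[N:5][NH:4][CH2:2]1`? The step drawn here, read from left to right, is a 1,3-dipolar cycloaddition of a nitrile imine to an alkene.

Two bonds form, C6-C8 and N4-C2. Each joins an atom of one reactant to an atom of the other. No bond breaks. C8-C2 drops to a single bond, and C6-N5, a triple bond as drawn on the left, stands as a double bond on the right. N5-N4 is drawn as a single bond on both sides of the arrow.

What is the first reactant? The nitrile imine `[CH:6]#[N+:5][NH-:4]` is a chain of three heavy atoms, C6, N5 and N4. C6 is a terminal carbon that carries one hydrogen and is triply bonded to N5. N5 carries the positive formal charge and no hydrogen. It is singly bonded to N4, which carries the negative formal charge and one hydrogen. The two ends of this chain, C6 and N4, are the atoms that gain new partners.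

What does the alkene bring? In `[CH2:2]=[CH:8]O[Si](C)(C)C` the double bond joins C8 and C2. C2 is a methylene end with two hydrogens and no other substituent. C8 carries one hydrogen and a trimethylsilyloxy group, whose oxygen is bonded directly to C8.

Which end meets which? As drawn, C6 meets C8, the carbon with the oxygen, and N4 meets the methylene end C2.

What is new in the product? The product `C[Si](C)(C)O[C@H:8]1[CH:6]=[N:5][NH:4][CH2:2]1` has a five-membered ring of three carbons and two nitrogens, closed by the new bonds C6-C8 and N4-C2. C8 is now a stereocentre bearing the trimethylsilyloxy group, N4 still bears its hydrogen, and the formal charges are gone.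

The geometries come from B3LYP-D3(BJ)/def2-SVP; the barriers, electronic energies in the gas phase, count from the separated molecules. The barrier of this step: 13.8 kcal/mol at B3LYP/def2-SVP; 6.9 kcal/mol at B3LYP-D3(BJ)/def2-SVP; the move, -6.9 kcal/mol. The 173 steps of its class computed alike show -6.6 kcal/mol in the median for that change, eight of ten between -7.9 kcal/mol and -5.7 kcal/mol: this step lies inside that span. Add the class's median to a barrier at B3LYP/def2-SVP: in eight of ten or more of these steps the sum lay within 1.3 kcal/mol of the barrier at B3LYP-D3(BJ)/def2-SVP; on a next step of the class allow for as much. Tried on this step: 7.2 kcal/mol expected, 6.9 kcal/mol found at B3LYP-D3(BJ)/def2-SVP: off by 0.3 kcal/mol, inside the allowance.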